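`COCC1(C)CC[C:1](=[O+:2][O-:6])CC1`

The reacting carbon C1 of `COCC1(C)CC[C:1](=[O+:2][O-:6])CC1` is a member of a six-membered carbocycle: its two ring neighbours are methylene groups, and its third bonding partner is O2, joined to it by a double bond. O2 bears a positive formal charge and a single bond to the terminal oxygen O6, which bears a negative formal charge. The ring carbon opposite C1, two methylene groups away on either side, is quaternary and carries a methyl group and a methoxymethyl group. The reaction as drawn is `COCC1(C)CC[C:1](=[O+:2][O-:6])CC1>>COCC1(C)CC[C:1]2(CC1)[O:2][O:6]2`. The step drawn here, read from left to right, is a closure of a carbonyl oxide to a dioxirane. The terminal oxygen O6 becomes bonded to C1: C1-O6 forms, and C1-O2 drops to a single bond. In `COCC1(C)CC[C:1]2(CC1)[O:2][O:6]2` a new three-membered ring of C1, O2 and O6 stands spiro to the carbocycle; C1 now bears two oxygens and its two methylene neighbours, and both oxygens are formally neutral. Both barriers count from the reactant at its lowest located minimum, at B3LYP-D3(BJ)/def2-SVP in the gas phase, with geometries and harmonic frequencies of that level; in this class one molecule passes through the saddle point. The energy that vibrations keep at absolute zero, the zero-point energy, differs between starting point and saddle point: that difference is added to the electronic barrier. In electronic energy the barrier is 22.4 kcal/mol, with zero-point energy 21.5 kcal/mol: this step's correction comes to -0.9 kcal/mol. The median of the corrections over 32 counted steps of this class is -0.9 kcal/mol; between -1.4 kcal/mol and -0.7 kcal/mol lie four of five; the step told here lies inside that range. The electronic barrier of a further step, lowered by 0.9 kcal/mol, estimates the barrier with zero-point energy; the margin, 0.5 kcal/mol, was enough for at least four in five counted steps. For this step the median correction gives 21.5 kcal/mol, the computed barrier 21.5 kcal/mol: a gap of 0.0 kcal/mol, inside the margin.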